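Read the groups off the drawing with me: `C/[N+:2]([O-:7])=[CH:8]/c1ccc(F)cc1.FC(F)(F)C[C:1]#[CH:6]>>C[N:2]1[O:7][C:1](CC(F)(F)F)=[CH:6][C@H:8]1c1ccc(F)cc1`. On the left you have two partners. In the first, N2 carries a methyl group and O7, and it is joined to C8 by a double bond as drawn, with a formal plus charge on N2 and a formal minus charge on O7. C8 holds one hydrogen and a phenyl ring with a fluorine opposite the point of attachment. In the second partner, C1 and C6 share a triple bond. C6 is the end of the chain and holds one hydrogen, and C1 carries a methylene group, which in turn carries the trifluoromethyl group.

The step drawn here, read from left to right, is a 1,3-dipolar cycloaddition of a nitrone to an alkyne.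

Now go through what has to change, and you can do that from the drawing alone. On the right stands a five-membered ring. Read it round with me: N2 to O7, O7 to C1, C1 to C6, C6 to C8, and C8 back to N2. You see that N2, O7 and C8 come from the first partner, and C1 and C6 from the second. Two bonds form: C8-C6 and O7-C1. C8-N2 drops to a single bond. C6-C1 is a triple bond on the left and a double bond on the right. N2-O7 is drawn as a single bond on both sides. The fluorophenyl ring stays on C8, next to N2, and the methylene group stays on C1, next to O7.

Put two conventions on the board. The level is B3LYP-D3(BJ)/def2-SVP in the gas phase, the energies are given in electronic energy and a barrier is counted from the complex of the two partners, unless something else is named. Bond orders are Wiberg bond orders in the IAO basis.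

Now keep your eye on C8 and C6, and on O7 and C1. The point at 4% of the stretch of the path in which the bonds change has an electronic energy at B3LYP-D3(BJ)/def2-SVP in the gas phase of 12.9 kcal/mol above the complex of the two partners, with 2.64 Å for C8-C6 (bond order 0.06), 2.45 Å for O7-C1 (0.07).

How high is the climb? It comes out as a barrier of 21.6 kcal/mol above the complex of the two partners, in electronic energy at B3LYP-D3(BJ)/def2-SVP in the gas phase. Beside it stands a barrier of 22.0 kcal/mol above the complex of the two partners, in electronic energy at ωB97M-V/def2-TZVP//B3LYP-D3(BJ)/def2-SVP in the gas phase. The path runs in one stage.

Where does the transition state lie? The transition state lies at 42% of the stretch of the path in which the bonds change. Judged by how far the bond changes have come at the transition state, 33% on average (under 40% early, over 60% late), the transition state is early; the per cent of the stretch says where it lies on the way, which is another measure.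

Go back to the same atoms, C8 and C6, O7 and C1. The point at 42% of the stretch of the path in which the bonds change has an electronic energy at B3LYP-D3(BJ)/def2-SVP in the gas phase of 21.6 kcal/mol above the complex of the two partners, with 2.18 Å for C8-C6 (bond order 0.35), 2.08 Å for O7-C1 (0.32).

At 42% of that stretch the path is not yet at its end: the energy there lies 54.6 kcal/mol above the minimum at the product end of the path. The calculation gives a reaction energy of -33.0 kcal/mol between the minima at the two ends of the path, in electronic energy at B3LYP-D3(BJ)/def2-SVP in the gas phase.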